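How high is the barrier for `CC(=O)/[CH:2]=[N+:1](\C)[CH2-:9].C[CH:7]=[CH2:5]>>CC(=O)[C@H:2]1[N:1](C)[CH2:9][CH2:5][C@H:7]1C`, and what does its transition state look like?

The forecaster reasoned, probably mistakenly, that the bare methylene end C9 would be the nucleophilic end of the dipole, a role that more likely falls to the enolate-like C2. On the same view, it reasoned that C2 with its acetyl group would be stabilized and somewhat electrophilic, though the electrophilic end is probably C9. Before we follow that thought further, let us read the drawing together, one molecule at a time.

The step drawn here, read from left to right, is a 1,3-dipolar cycloaddition of an azomethine ylide to an alkene. Partner A is `[CH2-:9]/[N+:1](C)=[CH:2]/C(C)=O`, which bears N1, C2 and C9, and partner B is `[CH2:5]=[CH:7]C`, which bears C5 and C7. In partner A, N1 carries a methyl group and the formal positive charge, C2 carries the acetyl group, and C9 is a methylene end with the formal negative charge. In partner B, C7 carries a methyl group and C5 is the terminal carbon. Two bonds form, C2-C7 and C9-C5, while C7-C5 and N1-C2 each drop to a single bond. The product is a five-membered ring with one nitrogen in it.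

Now back to the forecaster. The forecaster judged that partner B had no activating group. It expected a weak interaction between the partners. It expected the entropic cost of bringing two molecules together to inflate the barrier. The forecaster expected C9-C5 to be the shorter of the two forming bonds at the transition state. That bond should join what the forecaster took for the nucleophilic terminus to the terminal alkene carbon. It expected C2-C7 to be the longer one, since that bond would join the substituted and, in its view, less nucleophilic partners. Both bonds should stay well beyond their final lengths at that point. The forecaster concluded that the transition state would be early for so strongly exothermic a ring closure.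

Let us now turn to the calculation, and take the height of the climb to begin with. Here the level is ωB97M-V/def2-TZVP//B3LYP-D3(BJ)/def2-SVP in the gas phase, energies are told in free energy (low modes after Grimme, 1 M) and a barrier is measured from the separated molecules, save where something else is named. For this step the calculation arrives at a barrier that comes to 18.0 kcal/mol in free energy (low modes after Grimme, 1 M) above the separated molecules at ωB97M-V/def2-TZVP//B3LYP-D3(BJ)/def2-SVP in the gas phase. The blind forecast of 21.0 kcal/mol for the barrier in free energy (low modes after Grimme, 1 M) above the separated molecules at ωB97M-V/def2-TZVP//B3LYP-D3(BJ)/def2-SVP in the gas phase came out 3.0 kcal/mol too high. Across the whole step comes a reaction energy that comes to -43.3 kcal/mol in free energy (low modes after Grimme, 1 M) between the separate, relaxed molecules of the two sides at ωB97M-V/def2-TZVP//B3LYP-D3(BJ)/def2-SVP in the gas phase. The path runs in one stage.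

You may also ask how the frontier orbitals of the two partners line up. Partner A has the HOMO of partner A at -5.2 eV at B3LYP-D3(BJ)/def2-SVP and the LUMO of partner A at -1.5 eV at B3LYP-D3(BJ)/def2-SVP. Partner B has the HOMO of partner B at -7.0 eV at B3LYP-D3(BJ)/def2-SVP and the LUMO of partner B at 0.4 eV at B3LYP-D3(BJ)/def2-SVP. The gap from the HOMO of partner A to the LUMO of partner B at B3LYP-D3(BJ)/def2-SVP, 5.6 eV, and the gap from the HOMO of partner B to the LUMO of partner A at B3LYP-D3(BJ)/def2-SVP, 5.5 eV, are about the same.

Next comes the geometry of the saddle point, one forming bond at a time. The optimised structure has C2-C7 measuring 2.53 Å at the transition state. The forecast of 2.42 Å for C2-C7 came out 0.11 Å too short, which counts as a hit. The other forming bond comes next, with C9-C5 measuring 2.20 Å. The forecast of 2.20 Å for C9-C5 came out exactly right, which counts as a hit. For scale, the finished ring holds C2-C7 measuring 1.58 Å at the product end of the path and C9-C5 measuring 1.55 Å.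

Distances alone leave one question open, namely how far each bond has come, and for that we need a common yardstick: the bond orders are of Wiberg's kind, in the IAO basis and the charges are IAO charges, at B3LYP-D3(BJ)/def2-SVP. The transition state carries a bond order of 0.24 for C2-C7 at the transition state and a bond order of 0.39 for C9-C5. Two bonds already present are worth a look as well, and the structure has a bond order of 1.56 for C7-C5 and a bond order of 1.34 for C9-N1.

On charge, partner A has given up 0.05 e of charge at the transition state, and partner B has taken up 0.05 e of charge at the transition state. Atom by atom, the path runs from -0.25 e on C9 at the reactant end of the path to -0.19 e on C9 at the transition state. At the other end of the dipole it runs from -0.23 e on C2 at the reactant end of the path to -0.17 e on C2 at the transition state.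

Now set each forming bond against its whole change. C2-C7 has made 24% of its change in bond order, and C9-C5 has made 38% of its change in bond order. The two forming bonds have made 31% of their change in bond order on average. The blind forecast that the transition state would be early holds: the saddle point is early.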